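The cyanomethyl member: `[CH:8]#[N+:4][CH2-:5].N#CC[CH:9]=[CH2:6]>>N#CC[C@H:9]1[CH:8]=[N:4][CH2:5][CH2:6]1`

The methoxycarbonyloxy member: `[CH:8]#[N+:4][CH2-:5].COC(=O)O[CH:9]=[CH2:6]>>COC(=O)O[C@@H:9]1[CH:8]=[N:4][CH2:5][CH2:6]1`

One class holds both reactions shown: taken from left to right as drawn, either one is a 1,3-dipolar cycloaddition of a nitrile ylide to an alkene.

Both reactions have the same nitrile ylide on the left-hand side, `[CH:8]#[N+:4][CH2-:5]`: C8 is triple-bonded to N4, which carries the positive charge, and C5, bonded to N4, carries the negative charge. Its partner on the left-hand side is in each case a terminal alkene, with a double bond between C9 and the methylene carbon C6. The right-hand side of each reaction is one neutral molecule with a five-membered ring, running C9, C8, N4, C5, C6 and back to C9. Two bonds stand there that the left-hand side lacks, C8-C9 and C5-C6. C9-C6 drops to a single bond. The triple bond at N4 appears as a double bond to C8, and the two formal charges are gone. No pair of atoms bonded on the left-hand side is unbonded on the right-hand side. The one group that is changed stands on C9: the cyanomethyl member has it joined through its methylene carbon, the methoxycarbonyloxy member through an oxygen atom. On the left-hand side and on the right-hand side alike, the group sits directly on C9, one of the atoms whose bonds change.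

One definition serves both members: right-hand side less left-hand side, taken between the separate, relaxed molecules of the two sides; the structures of reactants and products were optimised once, at B3LYP-D3(BJ)/def2-SVP, and both levels use them; which member has the lower, that is the more negative, reaction energy is said only for differences above 1.0 kcal/mol; the reaction energies compared are electronic ones, for the gas phase.

The reaction energies at B3LYP-D3(BJ)/def2-SVP are -70.5 kcal/mol (the cyanomethyl member) and -69.4 kcal/mol (the methoxycarbonyloxy member), so that the cyanomethyl member lies 1.1 kcal/mol lower.

For the reaction energy at ωB97M-V/def2-TZVP the calculation returns -76.2 kcal/mol for the cyanomethyl member and -76.0 kcal/mol for the methoxycarbonyloxy member; the two differ by 0.2 kcal/mol: too close to call.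

The difference, the methoxycarbonyloxy member's reaction energy less the cyanomethyl member's, is what a formal exchange would cost or give: the methoxycarbonyloxy member's reaction forwards together with the cyanomethyl member's backwards.

From B3LYP-D3(BJ)/def2-SVP to ωB97M-V/def2-TZVP, -5.7 kcal/mol is the shift of the cyanomethyl member's reaction energy and -6.6 kcal/mol that of the methoxycarbonyloxy member's; that takes the difference from +1.1 kcal/mol to +0.2 kcal/mol: a change of 0.9 kcal/mol.

Within the class (328 counted pairs from 315 reactions), 0.5 kcal/mol is the median size of a difference's change, 6.4 kcal/mol that of a reaction energy's shift; in eight pairs out of ten the change is 1.1 kcal/mol or less; a lower member is named at B3LYP-D3(BJ)/def2-SVP in 225 pairs; at ωB97M-V/def2-TZVP that member stays lower in 201, gives way in none, and the call is too close in 24; this pair is one of the pairs counted for the class.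

For a pair of the class that was not counted, take the difference at ωB97M-V/def2-TZVP to be its value at B3LYP-D3(BJ)/def2-SVP: within 1.1 kcal/mol of that value eight times out of ten; in 201 of the 225 ranked pairs the lower member stays the same; a difference changes by 0.5 kcal/mol in the median, a reaction energy on its own shifts by 6.4 kcal/mol: at least twice as much; the 1.1 kcal/mol reflects how the differences scatter, not how accurate either level is.

Held against that rule, this pair's difference changes by 0.9 kcal/mol, within the rule's 1.1 kcal/mol; the cyanomethyl member lies lower at B3LYP-D3(BJ)/def2-SVP, while at ωB97M-V/def2-TZVP no lower member can be named.

How often such an estimate holds was counted on some computed cases of the class; for further cases it may hold less often.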